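Question: which bonds change in the step `CC(=O)/[CH:3]=[N+:7](/C)[O-:1].C/[N:6]=[CH:2]/CC(F)(F)F>>CC(=O)[C@@H:3]1[N:7](C)[O:1][N:6](C)[C@H:2]1CC(F)(F)F`, what does each reacting atom bear in the product, and how high is the barrier?

In the nitrone `CC(=O)/[CH:3]=[N+:7](/C)[O-:1]`, C3 bears an acetyl group and one hydrogen and is double-bonded to N7. N7 carries a methyl group and O1, and has a formal positive charge; O1, bonded to N7 alone, has a formal negative charge. In the imine `C/[N:6]=[CH:2]/CC(F)(F)F`, N6 carries a methyl group and is double-bonded to C2, and C2 bears one hydrogen and a trifluoroethyl group, whose methylene carbon links C2 to the trifluoromethyl group.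

The step drawn here, read from left to right, is a 1,3-dipolar cycloaddition of a nitrone to an imine. This way round is one of two ways in which these two partners could add; calculation alone does not settle which way such partners take in an experiment.

The nitrone brings the three atoms C3, N7 and O1, and the imine brings the two atoms C2 and N6. Two bonds form: C3-C2 joins the two carbons, and O1-N6 joins the nitrone oxygen to the imine nitrogen. C3-N7 drops to a single bond, and C2-N6 drops to a single bond. New in the product `CC(=O)[C@H:3]1[C@H:2](CC(F)(F)F)[N:6](C)[O:1][N:7]1C` is an uncharged ring of five atoms in which O1 stands between the two nitrogens, with the acetyl group on C3, the trifluoroethyl group on C2 and a methyl group on each of N6 and N7. C3 and C2 are stereocentres as drawn, each with one hydrogen. At the saddle point the reacting atoms form a ring of five atoms, in the exo arrangement, with the carbonyl group on C3 s-trans.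

The geometries come from B3LYP-D3(BJ)/def2-SVP; the barriers, electronic energies in the gas phase, count from the separated molecules. From M06-2X/def2-TZVP to ωB97M-V/def2-TZVP this step's barrier goes from 28.1 kcal/mol to 25.6 kcal/mol: by -2.5 kcal/mol. The median move among 65 steps of its class computed alike is -0.7 kcal/mol; eight of ten of those steps lie between -1.1 kcal/mol and -0.3 kcal/mol: this step lies under the lower end of that span. On a next step computed alike the M06-2X/def2-TZVP barrier and the class's median together estimate the barrier that ωB97M-V/def2-TZVP would give, allowance 0.4 kcal/mol: for eight of ten or more of the counted steps the allowance was enough. Left as they are, this step's two barriers are 2.5 kcal/mol apart; once the median is added the distance is 1.8 kcal/mol (the sum: 27.4 kcal/mol): outside the allowance. None of the 65 steps counted is this step.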